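`CC(=O)[C:8]#[N+:6][N-:7]C.C[C:2]#[C:3]Br`

Start with the ring in which the bonds change: five atoms, C8, N6 and N7 from one molecule, C2 and C3 from the other. To give the molecules their names, partner A is `C[N-:7][N+:6]#[C:8]C(C)=O`, which bears N6, N7 and C8, and partner B is `C[C:2]#[C:3]Br`, which bears C2 and C3. The whole change, with labels, is `CC(=O)[C:8]#[N+:6][N-:7]C.C[C:2]#[C:3]Br>>CC(=O)[c:8]1[n:6][n:7](C)[c:2](C)[c:3]1Br`.

What has to happen can be read from the drawing. C8-C3 forms and N7-C2 forms, and with these two new bonds a five-membered ring closes. What sits on the reacting atoms? C8 carries an acetyl group, N7 a methyl group, C2 a methyl group and C3 the bromine. The drawn formal charges put a plus on N6 and a minus on N7.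

That leaves several things open. How close have the two pairs of atoms come at the saddle point? The optimised structure has 2.33 Å for C8-C3 and 2.50 Å for N7-C2 at the transition state. What are these distances heading for? The ring at the end of the path holds C8-C3 at 1.42 Å at the product end of the path and N7-C2 at 1.37 Å.

Distance alone does not tell how much bonding there is, and a measure is needed; by bond order is meant the Wiberg bond order in the IAO basis, by charge the IAO charge, at B3LYP-D3(BJ)/def2-SVP. On that measure, C8-C3 has made 17% of its change in bond order at the transition state, and N7-C2 has made 12% of its change in bond order. Which of the two is the further one? The calculation's verdict is that at the transition state, C8-C3 and N7-C2 are about equally far along. Where between the two ends does the saddle point lie? Computed progress says that this is an early transition state, and the path runs in one stage.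

Does charge pass from one molecule to the other on the way? At the saddle point partner A has given up 0.03 e of charge at the transition state. Which pair of frontier orbitals lies closer in energy? For the orbitals, the gap from the HOMO of partner A to the LUMO of partner B at B3LYP-D3(BJ)/def2-SVP, 6.8 eV, is larger than the gap from the HOMO of partner B to the LUMO of partner A at B3LYP-D3(BJ)/def2-SVP, 5.4 eV.

Now the cost, and a convention must come before any energy: what follows is electronic energy with zero-point energy at M06-2X/def2-TZVP on geometries from B3LYP-D3(BJ)/def2-SVP in the gas phase wherever nothing else is named, with each barrier counted from the complex of the two partners. What does it take to bend each molecule into shape? In the calculation, the electronic distortion energy of partner A at B3LYP-D3(BJ)/def2-SVP in the gas phase, 10.2 kcal/mol, is larger than that of partner B, 8.2 kcal/mol. What do the bent molecules get back from each other? They show an electronic interaction energy of -11.2 kcal/mol between the two distorted partners at the transition state at B3LYP-D3(BJ)/def2-SVP in the gas phase.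

How high is the climb from the complex? The step has a barrier in electronic energy with zero-point energy above the complex of the two partners at M06-2X/def2-TZVP//B3LYP-D3(BJ)/def2-SVP in the gas phase that comes to 19.9 kcal/mol. And where does it end? The ring closure comes with a reaction energy of -101.1 kcal/mol in electronic energy with zero-point energy between the minima at the two ends of the path at M06-2X/def2-TZVP//B3LYP-D3(BJ)/def2-SVP in the gas phase.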